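`CS(=O)(=O)[N:3]=[N+:4]=[N-:6].CO/[CH:9]=[CH:2]\C`

The bonds in this step change inside a ring of five atoms: N3, N4 and N6 on one side, C2 and C9 on the other. The reaction as drawn is `CS(=O)(=O)[N:3]=[N+:4]=[N-:6].CO/[CH:9]=[CH:2]\C>>CO[C@@H:9]1[N:3](S(C)(=O)=O)[N:4]=[N:6][C@@H:2]1C`. As drawn, from left to right, this step is a 1,3-dipolar cycloaddition of an azide to an alkene. Partner A is `CS(=O)(=O)[N:3]=[N+:4]=[N-:6]`, which bears N3, N4 and N6, and partner B is `C/[CH:2]=[CH:9]\OC`, which bears C2 and C9.

Read the drawing first. Two new bonds form, N3-C9 and N6-C2, and the product is a five-membered ring. C9-C2 drops to a single bond, as does N3-N4. The sulfonyl group sits on N3, the methoxy group on C9 and the methyl group on C2. One note on the scale for what comes: the charges are IAO charges and the bond orders are of Wiberg's kind, in the IAO basis, at B3LYP-D3(BJ)/def2-SVP.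

That leaves plain questions. Do the two new bonds come in one go, or does an intermediate stand between the ends? Which of them has come further at the transition state? Which partner hands electrons to the other? What does it cost to bend each one into shape?

On the first question, along the path the bonds change in one stage. The optimised saddle point has 2.40 Å for N3-C9 and 2.02 Å for N6-C2 at the transition state. For scale, the product has N3-C9 measuring 1.46 Å at the product end of the path and N6-C2 measuring 1.48 Å. In bond order, the saddle point shows N3-C9 with a bond order of 0.17 at the transition state and N6-C2 with a bond order of 0.42. Put as progress, N3-C9 has made 18% of its change in bond order, and N6-C2 has made 43% of its change in bond order. Along the path N3-C9 lags behind N6-C2. How far along is the structure as a whole? On average the two forming bonds stand at 31% of their change in bond order at the transition state, and the transition state is early.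

Which way do the electrons go? Start with the two possible pairings of frontier orbitals: the gap from the HOMO of partner A to the LUMO of partner B at B3LYP-D3(BJ)/def2-SVP, 9.1 eV, is larger than the gap from the HOMO of partner B to the LUMO of partner A at B3LYP-D3(BJ)/def2-SVP, 3.8 eV. The charges on the two partners answer it directly: partner B has given up 0.30 e of charge at the transition state, and partner A has taken up 0.30 e of charge at the transition state.

Now for the energies: unless something else is named, an energy here is an electronic energy at ωB97M-V/def2-TZVP on geometries from B3LYP-D3(BJ)/def2-SVP in the gas phase and a barrier is counted from the complex of the two partners. How high is the climb? The calculation gives a barrier that comes to 19.3 kcal/mol in electronic energy above the complex of the two partners at ωB97M-V/def2-TZVP//B3LYP-D3(BJ)/def2-SVP in the gas phase.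

What goes into that climb? Bending each partner has its price, and the electronic distortion energy of partner A at B3LYP-D3(BJ)/def2-SVP in the gas phase, 28.0 kcal/mol, is larger than that of partner B, 6.9 kcal/mol. Set against the attraction between the bent partners, the 28.0 kcal/mol of electronic energy to distort partner A, the 6.9 kcal/mol of electronic energy to distort partner B and the electronic interaction energy of -29.6 kcal/mol between them add up to the barrier of 5.3 kcal/mol in electronic energy above the separated molecules at B3LYP-D3(BJ)/def2-SVP in the gas phase.

Where does the step end? The path closes with a reaction energy that comes to -28.1 kcal/mol in electronic energy between the minima at the two ends of the path at ωB97M-V/def2-TZVP//B3LYP-D3(BJ)/def2-SVP in the gas phase.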